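What is the barrier of this step, and how much room should I leave around such a number on the next step of its kind?

Start with the groups at the reacting atoms in the reaction as drawn: `COC(=O)[N-:3][N+:6](C)=[CH2:9].O=C[CH:2]=[CH2:8]>>COC(=O)[N:3]1[N:6](C)[CH2:9][C@H:2](C=O)[CH2:8]1`. The step drawn here, read from left to right, is a 1,3-dipolar cycloaddition of an azomethine imine to an alkene.

Take the azomethine imine, `COC(=O)[N-:3][N+:6](C)=[CH2:9]`, from one end to the other. N3 carries the negative formal charge and bears a methoxycarbonyl group, so the carbonyl carbon of that group stands right next to a reacting atom. N3 is singly bonded to N6. N6 carries the positive formal charge and bears a methyl group. N6 is doubly bonded to C9, a methylene end with two hydrogens and no other substituent. The reacting chain of this molecule is N3, N6 and C9, and its two ends are N3 and C9. The two formal charges are equal and opposite, so the molecule as a whole is neutral.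

Now the alkene, `O=C[CH:2]=[CH2:8]`. Its double bond joins C2 to C8. C2 bears one hydrogen and a formyl group. C8 is a methylene end with two hydrogens.

Between these two molecules, two bonds form. The new bond C9-C2 joins the methylene end of the azomethine imine to the carbon of the alkene that bears the formyl group, and the new bond N3-C8 joins the negatively charged nitrogen to the methylene end of the alkene. In the same step C9-N6 drops to a single bond, and C2-C8 drops to a single bond.

New in the product, `COC(=O)[N:3]1[N:6](C)[CH2:9][C@H:2](C=O)[CH2:8]1`, is a five-membered ring with the two nitrogens adjacent and no formal charge left; the formyl group stands on the ring carbon C2, a stereocentre as drawn.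

Electronic energies in the gas phase, barriers from the complex of the two partners; both levels on geometries from B3LYP-D3(BJ)/def2-SVP. The path computed for this step runs through the exo saddle point. The two molecules first bind to a complex that lies 6.4 kcal/mol below them at M06-2X/def2-TZVP; from the separated molecules the saddle point stands at 1.3 kcal/mol: the barriers here count from the complex, where the climb starts. -0.8 kcal/mol: by so much this step's barrier moves from M06-2X/def2-TZVP, 7.7 kcal/mol, to ωB97M-V/def2-TZVP, 6.9 kcal/mol. In its class, 133 steps computed alike, the same change comes to -0.4 kcal/mol in the median and to between -0.9 kcal/mol and -0.1 kcal/mol in eight of ten: this step lies inside that span. Between M06-2X/def2-TZVP and ωB97M-V/def2-TZVP the class's median move is small, -0.4 kcal/mol: on a next step of this class computed alike it is the allowance that counts: 0.5 kcal/mol around the barrier at M06-2X/def2-TZVP with the median added, as in eight of ten or more of these steps. For this step too the sum came within the allowance: 7.3 kcal/mol, 0.4 kcal/mol from its barrier at ωB97M-V/def2-TZVP; without the median added the miss is 0.8 kcal/mol; this step is one of the 133 steps counted.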